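`CC(C)C[C:9]1=[CH:2][CH:3]=[CH:4][CH2:1][S:5]1`

A: Start at the sulfur. S5 sits in a ring between C9, which carries an isobutyl group, and C1, a methylene carbon with two hydrogens. C2, C3 and C4 each bear one hydrogen. Going round the ring we meet S5, C9, C2, C3, C4 and C1, six ring atoms in all, with double bonds drawn at C2-C9 and C4-C3. The step as drawn is `CC(C)C[C:9]1=[CH:2][CH:3]=[CH:4][CH2:1][S:5]1>>CC(C)C[C:9](/[CH:2]=[CH:3]\[CH:4]=[CH2:1])=[S:5]`.

B: Which bonds change?

A: S5-C1 breaks. S5-C9, C1-C4 and C3-C2 each rise to a double bond; C4-C3 and C2-C9 each drop to a single bond. In the product, C1 is a methylene end of the chain, and C9 keeps its isobutyl group and now holds the sulfur as a thiocarbonyl group.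

A: As drawn, from left to right, this step is a six-electron ring opening of a 2H-thiopyran, in which the bond from sulfur to the saturated ring carbon breaks, to an open-chain thiocarbonyl compound with a cis middle double bond.

B: Where was the saddle point located?

A: The saddle point and the minima on both sides were optimised at B3LYP-D3(BJ)/def2-SVP in the gas phase. Every other level is a single point on those geometries.

B: Then two questions stand open. How high is the barrier at the geometry's own level? And how far does that number differ at the other levels?

A: Energies are given in electronic energy at B3LYP-D3(BJ)/def2-SVP in the gas phase and a barrier is counted from the reactant at its lowest located minimum, unless something else is named. The calculation gives a barrier that comes to 25.9 kcal/mol above the reactant at its lowest located minimum, in electronic energy at B3LYP-D3(BJ)/def2-SVP in the gas phase.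

B: And the product side?

A: The step carries a reaction energy that comes to 15.3 kcal/mol between the reactant and the product, each at its lowest located minimum, in electronic energy at B3LYP-D3(BJ)/def2-SVP in the gas phase.

B: Same basis set, other functional: what does B3LYP/def2-SVP give?

A: That single point delivers a barrier that comes to 26.4 kcal/mol above the reactant at its lowest located minimum, in electronic energy at B3LYP/def2-SVP//B3LYP-D3(BJ)/def2-SVP in the gas phase. For the product side it has a reaction energy that comes to 13.8 kcal/mol between the reactant and the product, each at its lowest located minimum, in electronic energy at B3LYP/def2-SVP//B3LYP-D3(BJ)/def2-SVP in the gas phase. Set against B3LYP-D3(BJ)/def2-SVP, B3LYP/def2-SVP//B3LYP-D3(BJ)/def2-SVP moves the barrier, counted from the reactant at its lowest located minimum, by 0.5 kcal/mol: the two values count as about the same; both barriers are in electronic energy in the gas phase.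

B: Same functional, other basis set: what does B3LYP-D3(BJ)/6-31G(d) give?

A: This single point yields a barrier that comes to 25.7 kcal/mol above the reactant at its lowest located minimum, in electronic energy at B3LYP-D3(BJ)/6-31G(d)//B3LYP-D3(BJ)/def2-SVP in the gas phase. On the product side stands a reaction energy that comes to 14.8 kcal/mol between the reactant and the product, each at its lowest located minimum, in electronic energy at B3LYP-D3(BJ)/6-31G(d)//B3LYP-D3(BJ)/def2-SVP in the gas phase. Set against B3LYP-D3(BJ)/def2-SVP, B3LYP-D3(BJ)/6-31G(d)//B3LYP-D3(BJ)/def2-SVP moves the barrier, counted from the reactant at its lowest located minimum, by 0.2 kcal/mol: the two values count as about the same; both barriers are in electronic energy in the gas phase.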